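I read the drawing: `N(S(C)(=O)=O)C[C@H:6]1O[C@@H](C[C@@H:4]1[O:2][C:3](C)=[O:5])n1c([nH]c(cc1)=O)=O>>[OH:5][C:3](C)=[O:2].[C:6]1(CNS(=O)(C)=O)O[C@@H](C[CH:4]=1)n1c([nH]c(cc1)=O)=O`.

I begin with what sits on the reacting atoms. The ring has five members, four carbons and one oxygen. C4 is a ring carbon, and it carries the acetate through O2. In that acetate, C3 is the carbonyl carbon and O5 is the carbonyl oxygen. C6 is the ring neighbour of C4. C6 carries H6, the ring oxygen and a methylene group, and that methylene group is bonded to the sulfonamide nitrogen. The nucleobase sits on the other ring carbon bonded to the ring oxygen.

The drawing shows a loss of acetic acid from an acetate.

Now I list the changes. O5-H6 forms. O2-C4 breaks. C6-H6 breaks. H6 sits on C6 in the reactant and on O5 in the product. The acetate's two oxygens swap roles: C3-O5 falls to a single bond, and C3-O2 becomes a double bond. C4-C6 becomes a double bond in the ring.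

So one hydrogen and one carbon-oxygen bond are at stake, on neighbouring ring carbons. What do the three bonds look like at the transition state? I take the reactant lengths as my reference. There I have O2-C4 at 1.44 Å at the reactant end of the path, beside C6-H6 measuring 1.09 Å at the reactant end. The saddle point shows an O5-H6 separation of 1.32 Å and O2-C4 at 2.08 Å and C6-H6 at 1.30 Å. The acid has an O5-H6 distance of 0.98 Å in the path's last minimum.

How far has each bond changed, then? For that question, the bond orders are of Wiberg's kind, by GFN2-xTB. Around the hydrogen I read a C6-H6 bond order of 0.44 at the transition state, beside an O5-H6 bond order of 0.36. The carbon-oxygen bond at the ring carries an O2-C4 bond order of 0.25.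

What about the bonds that are neither made nor lost? Inside the acetate I find a C3-O5 bond order of 1.37, beside a C3-O2 bond order of 1.52. The ring bond between the two reacting carbons comes in with a C4-C6 bond order of 1.36.

How high is the climb? For this question, numbers mean gas-phase electronic energy, counted from the minimum at the start of the path. The source of both geometries and energies is the neural network potential OrbMol v2. The potential aims to copy ωB97M-V/def2-TZVPD. A small network taught on like steps at the potential's target DFT level adjusted the electronic energies and left the geometries unchanged. The calculation gives a barrier that comes to 54.5 kcal/mol. The barrier belongs to one initial conformer.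

Where does the step finish? For the products, I get a reaction energy that comes to 10.1 kcal/mol between the path's two minima, with the products together as one complex. The electronic energies include no zero-point energy, and a hydrogen moves in this step.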